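Which bonds change when this furan-bearing ring loses dihydrogen, and what should I allow for on the barrier of a step like it? Let us read the drawing patiently, beginning with what stands on the atoms that react: `c1coc([C@H:4]2[CH:7]=[CH:8][CH2:5][CH:2]=[CH:6]2)c1>>c1coc(-[c:4]2[cH:7][cH:8][cH:5][cH:2][cH:6]2)c1.[H][H]`. The step drawn here, read from left to right, is a loss of dihydrogen from a cyclohexa-1,4-diene to an arene.

Take the reactant, `[CH:8]1=[CH:7][CH:4](c2ccco2)[CH:6]=[CH:2][CH2:5]1`. Its six-membered carbon ring runs C4, C7, C8, C5, C2, C6 and back to C4. Besides its ring neighbours C6 and C7, C4 carries H4 and a furan ring, attached through the furan carbon next to the oxygen. Besides its ring neighbours C8 and C2, C5 carries H5 and a second hydrogen, so it is a methylene carbon. Two ring atoms lie between C4 and C5 on either path round the ring. The double bonds are C7-C8 and C2-C6, and each of them links a neighbour of C4 to a neighbour of C5.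

Now the changes. Two bonds break: H4-C4 and C5-H5. One bond forms: H4-H5, joining the hydrogen from C4 to the hydrogen from C5. Inside the ring, C4-C7, C4-C6, C8-C5 and C5-C2, all single as drawn in the reactant, gain double-bond character, while C7-C8 and C2-C6, double as drawn, give up double-bond character. The furan ring stands as drawn on both sides. What is new in the product, `[cH:5]1[cH:8][cH:7][c:4](-c2ccco2)[cH:6][cH:2]1`, is a benzene ring with the furan ring as its one substituent, on C4, and with one hydrogen on C5; beside it stands free dihydrogen, `[H][H]`.

Barriers from the reactant at its lowest located minimum, in electronic energy, in the gas phase, on geometries optimised at B3LYP-D3(BJ)/def2-SVP. -1.9 kcal/mol: by so much this step's barrier moves from B3LYP/def2-SVP, 44.7 kcal/mol, to B3LYP-D3(BJ)/def2-SVP, 42.8 kcal/mol. In its class, 73 steps computed alike, the same change comes to -2.3 kcal/mol in the median and to between -2.5 kcal/mol and -1.8 kcal/mol in eight of ten: this step lies inside that span. For a next step of this class computed alike: add the class's median to the barrier at B3LYP/def2-SVP and allow for 0.5 kcal/mol: in eight of ten or more of these steps the sum lay that near the barrier at B3LYP-D3(BJ)/def2-SVP. For this step too the sum came within the allowance: 42.4 kcal/mol, 0.4 kcal/mol from its barrier at B3LYP-D3(BJ)/def2-SVP; with nothing added the two barriers lie 1.9 kcal/mol apart; this step is itself among the 73 steps counted.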